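I start where the forecaster started: three atoms in a row on one molecule, a double bond on the other. The forecaster thought at once of a cycloaddition that closes a ring across that double bond.

Let me fix the names. Partner A is `[O-:4][N+:6]#[C:9]Br`, which bears O4, N6 and C9, and partner B is `CN(C)/[CH:1]=[CH:5]/C=O`, which bears C1 and C5. The whole change is `Br[C:9]#[N+:6][O-:4].CN(C)/[CH:1]=[CH:5]/C=O>>CN(C)[C@@H:1]1[O:4][N:6]=[C:9](Br)[C@H:5]1C=O`. I read off the drawing what has to happen. C9-C5 forms. O4-C1 forms. The product `CN(C)[C@@H:1]1[O:4][N:6]=[C:9](Br)[C@H:5]1C=O` carries a ring of five atoms. C1 bears the dimethylamino group. C5 bears the aldehyde group. C9 bears the bromine.

Now the forecaster's reasoning, kept short. The forecaster judged C9 to be the electrophilic end of its molecule and O4 the nucleophilic end. It reasoned that the alkene would be strongly polarised, with high electron density expected at C5 and a positive, amine-stabilised C1. The forecaster concluded that the two contacts should be matched in sense. It expected the two new bonds to develop unevenly. The forecaster argued that C9-C5 should be short at the saddle point. It thought that O4-C1 would stay long, because the amine-stabilised carbon could tolerate positive charge until the ring closes. The forecaster reasoned that the bromine would make C9 more electrophilic and so ease the climb. With matched polarity and that halogen, it expected a low barrier. The forecaster inferred an early saddle point, since one bond should be only partly made and the ring should still be open.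

That is the forecast. Now I go through the calculation item by item, geometry before energy.

I take the carbon-carbon contact. The optimised saddle point has C9-C5 at 2.22 Å at the transition state. On this length, the forecast of 2.05 Å for C9-C5 came out 0.17 Å too short.

Next the oxygen contact in the same structure. I find O4-C1 at 2.60 Å. The forecast of 2.75 Å for O4-C1 came out 0.15 Å too long, which counts as a hit.

For scale I look at where these distances end. The finished ring has C9-C5 at 1.51 Å at the product end of the path and O4-C1 at 1.49 Å.

Lengths are one measure. I want a second one, and it needs a definition: by bond order is meant the Wiberg bond order in the IAO basis, by charge the IAO charge, at B3LYP-D3(BJ)/def2-SVP. In that measure, C9-C5 stands at 28% of its change in bond order at the transition state. Likewise, O4-C1 stands at 13% of its change in bond order. And on average the two forming bonds stand at 21% of their change in bond order. As for the sequence, along the path O4-C1 lags behind C9-C5. Regarding the position of the saddle point, the blind forecast that the transition state would be early holds: the saddle point is early.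

Does charge move between the two molecules? Yes: partner B has given up 0.19 e of charge at the transition state.

Now I need energies, and a convention before any of them: the level is M06-2X/def2-TZVP//B3LYP-D3(BJ)/def2-SVP in the gas phase and the energies are given in electronic energy, unless something else is named; a barrier is counted from the separated molecules. I begin with the end of the path. The ring closure comes with a reaction energy of -43.4 kcal/mol in electronic energy between the separate, relaxed molecules of the two sides at M06-2X/def2-TZVP//B3LYP-D3(BJ)/def2-SVP in the gas phase.

What remains is the climb. The calculation gives a barrier in electronic energy above the separated molecules at M06-2X/def2-TZVP//B3LYP-D3(BJ)/def2-SVP in the gas phase that comes to 10.8 kcal/mol. For that height, the blind forecast of 9.5 kcal/mol for the barrier in electronic energy above the separated molecules at M06-2X/def2-TZVP//B3LYP-D3(BJ)/def2-SVP in the gas phase came out 1.3 kcal/mol too low, which counts as a hit.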